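So, here is what we have on the board. In the nitrone `CC(C)(C)/[CH:2]=[N+:8](/C)[O-:6]`, the carbon C2 carries a tert-butyl group and a hydrogen, N8 carries a methyl group and the formal positive charge, and O6 carries the formal negative charge and no other group. In the alkyne `FC[C:3]#[CH:9]`, C3 carries the fluoromethyl group, and its triple-bond partner C9 carries a hydrogen.

Each molecule offers two reacting ends, and there are two ways to pair them. One way is drawn as `CC(C)(C)/[CH:2]=[N+:8](/C)[O-:6].FC[C:3]#[CH:9]>>CC(C)(C)[C@H:2]1[N:8](C)[O:6][C:3](CF)=[CH:9]1`: C2-C9 forms and O6-C3 forms. This is the substituted carbon at oxygen path. The other is drawn as `CC(C)(C)/[CH:2]=[N+:8](/C)[O-:6].FC[C:3]#[CH:9]>>CC(C)(C)[C@H:2]1[N:8](C)[O:6][CH:9]=[C:3]1CF`: C2-C3 forms and O6-C9 forms. This is the substituted carbon at carbon path. Either way the product is a ring of five atoms, and in both products C2-N8 drops to a single bond and C3-C9 drops to a double bond.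

Which pairing should we bet on from the drawing alone? The forecaster reasoned that two things should point the same way. From the structures one would expect the tert-butyl group on C2 to make the approach of C3 costly. One would expect C9 to approach C2 freely, with only its hydrogen in the way. The forecaster reasoned that the fluoromethyl group would then end up next to the small O6. The forecaster mistook C2 for the nucleophilic end, which in a nitrone is the oxygen, and argued that C9 should be the preferred site of attack. It judged that the fluoromethyl group should be too weakly withdrawing through its saturated carbon to invert this. The forecaster expected that the substituted carbon at oxygen path would have the lower barrier.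

The setting, unless another is named: electronic energy, ωB97M-V/def2-TZVP//B3LYP-D3(BJ)/def2-SVP, the gas phase, with a barrier measured from the separated molecules. The blind forecast that the substituted carbon at oxygen path would have the lower barrier does not hold: the barrier in electronic energy above the separated molecules at ωB97M-V/def2-TZVP//B3LYP-D3(BJ)/def2-SVP in the gas phase on the substituted carbon at oxygen path, 12.4 kcal/mol, and that on the substituted carbon at carbon path, 13.3 kcal/mol, are about the same.

Now we walk each path up to its saddle point, where the reacting atoms form a ring of five atoms. The optimised structure on one path has C2-C9 at 2.17 Å and O6-C3 at 2.21 Å at the transition state of the substituted carbon at oxygen path. Its rival has C2-C3 at 2.30 Å and O6-C9 at 2.06 Å at the transition state of the substituted carbon at carbon path.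

We put the two barriers side by side: the barrier in electronic energy above the separated molecules at ωB97M-V/def2-TZVP//B3LYP-D3(BJ)/def2-SVP in the gas phase of the substituted carbon at carbon path and that of the substituted carbon at oxygen path lie 0.9 kcal/mol apart, which counts as about the same. The substituted carbon at oxygen path and the substituted carbon at carbon path lie too close to name a winner.

What, then, can we say about the two saddle points themselves? We need one definition on the board: by bond order is meant the Wiberg bond order in the IAO basis, at B3LYP-D3(BJ)/def2-SVP. Our next question is how far the forming bonds have come at each saddle point. The mean share of their change in bond order that the two forming bonds have made at the transition state of the substituted carbon at oxygen path, 29%, and that at the transition state of the substituted carbon at carbon path, 29%, are about the same. The transition state is early in both paths.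

Do the two forming bonds keep pace with each other? The synchronicity at the transition state of the substituted carbon at oxygen path, 0.83, is smaller than that at the transition state of the substituted carbon at carbon path, 0.95. We can look closer at the pair with the fluoromethyl-bearing carbon next to the tert-butyl-bearing carbon: at the transition state of the substituted carbon at carbon path, O6-C9 and C2-C3 are about equally far along.

We turn to the products: the reaction energy in electronic energy between the separate, relaxed molecules of the two sides at ωB97M-V/def2-TZVP//B3LYP-D3(BJ)/def2-SVP in the gas phase on the substituted carbon at carbon path, -53.1 kcal/mol, is higher than that on the substituted carbon at oxygen path, -54.2 kcal/mol. And we look once more at the barriers, now at the level of the geometries: the barrier in electronic energy above the separated molecules at B3LYP-D3(BJ)/def2-SVP in the gas phase on the substituted carbon at oxygen path, 7.5 kcal/mol, and that on the substituted carbon at carbon path, 8.0 kcal/mol, are about the same.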